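Let us start with what is on the board: `CC(=O)/[CH:9]=[N+:5](/C)[O-:7].C1C[CH:3]=[CH:2]1>>CC(=O)[C@H:9]1[N:5](C)[O:7][C@H:3]2CC[C@@H:2]12`. C9 carries an acetyl group and a hydrogen and is double-bonded to N5. N5 also carries a methyl group and O7, and it bears the positive charge while O7 bears the negative one. C2 and C3 are the two alkene carbons of a four-membered ring, and each bears one hydrogen and is bonded to a methylene group of that ring. Two bonds form, C9-C2 and O7-C3. C9-N5 drops to a single bond, and C2-C3 drops to a single bond.

As drawn, from left to right, this step is a 1,3-dipolar cycloaddition of a nitrone to an alkene.

At the transition state the reacting atoms form a ring of five atoms, in the exo arrangement, with the acetyl carbonyl group s-trans to the C9-N5 double bond.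

What height should we look for? The forecaster reasoned that the acetyl group on C9 would lower the empty orbital of the dipole. It expected that to make the dipole a good partner for a plain alkene. The forecaster argued that changing C2 and C3 from planar to tetrahedral should make this alkene more reactive than a simple one. The barrier should then lie below that of an unsubstituted nitrone with a simple alkene.

And the energy of the whole step? The forecaster reasoned that two sigma bonds replacing two pi bonds would make it strongly downhill. It expected the change at C2 and C3 to add to that. The forecaster also reasoned that the product would keep the four-membered ring and would lose the conjugation between the acetyl group and the nitrone. That should give back part of the gain.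

Now we turn to the calculation: here the level is ωB97M-V/def2-TZVP//B3LYP-D3(BJ)/def2-SVP in the gas phase, energies are told in electronic energy and a barrier is measured from the separated molecules, save where something else is named. For the climb to the saddle point, the calculation gives a barrier that comes to 12.4 kcal/mol in electronic energy above the separated molecules at ωB97M-V/def2-TZVP//B3LYP-D3(BJ)/def2-SVP in the gas phase. The blind forecast of 11.5 kcal/mol for the barrier in electronic energy above the separated molecules at ωB97M-V/def2-TZVP//B3LYP-D3(BJ)/def2-SVP in the gas phase turned out 0.9 kcal/mol too low, which counts as a hit.

The count has a second starting point, the complex that the two molecules form. We start there and get a barrier that comes to 17.2 kcal/mol in electronic energy above the complex of the two partners at ωB97M-V/def2-TZVP//B3LYP-D3(BJ)/def2-SVP in the gas phase. Let us ask how far apart the two zeros lie when we stay with the level of the geometries. Counted from the complex of the two partners the barrier in electronic energy at B3LYP-D3(BJ)/def2-SVP in the gas phase is 6.4 kcal/mol higher than counted from the separated molecules. Keep basis-set superposition in mind: with a double-zeta basis, partners that sit close use each other's basis functions, so the complex and the saddle point both come out a few kcal/mol too low relative to the separated molecules.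

Now we hold the saddle point and the minima fixed and change the level alone. The barrier in electronic energy above the separated molecules in the gas phase, always with the saddle point and the minima on both sides as optimised at B3LYP-D3(BJ)/def2-SVP, comes to 8.0 kcal/mol at B3LYP-D3(BJ)/def2-SVP, 7.2 kcal/mol at PBE0-D3(BJ)/def2-SVP, 12.3 kcal/mol at ωB97X-D/6-311+G(d,p), 14.5 kcal/mol at ωB97X-D/def2-TZVP and 12.4 kcal/mol at ωB97M-V/def2-TZVP. We take the shifts against the level of the geometries one at a time. First, going from B3LYP-D3(BJ)/def2-SVP to PBE0-D3(BJ)/def2-SVP//B3LYP-D3(BJ)/def2-SVP, in electronic energy in the gas phase, moves the barrier, counted from the separated molecules, by 0.8 kcal/mol: the two values count as about the same. Next, going from B3LYP-D3(BJ)/def2-SVP to ωB97X-D/6-311+G(d,p)//B3LYP-D3(BJ)/def2-SVP, in electronic energy in the gas phase, raises the barrier, counted from the separated molecules, by 4.3 kcal/mol. Then, going from B3LYP-D3(BJ)/def2-SVP to ωB97X-D/def2-TZVP//B3LYP-D3(BJ)/def2-SVP, in electronic energy in the gas phase, raises the barrier, counted from the separated molecules, by 6.5 kcal/mol.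

We end on where the step leads. The path has a reaction energy that comes to -26.5 kcal/mol in electronic energy between the minima at the two ends of the path at B3LYP-D3(BJ)/def2-SVP in the gas phase. The path also has a reaction energy that comes to -33.7 kcal/mol in electronic energy between the minima at the two ends of the path at ωB97M-V/def2-TZVP//B3LYP-D3(BJ)/def2-SVP in the gas phase. The two sides show a reaction energy that comes to -40.5 kcal/mol in electronic energy between the separate, relaxed molecules of the two sides at ωB97M-V/def2-TZVP//B3LYP-D3(BJ)/def2-SVP in the gas phase. The blind forecast of -33.0 kcal/mol for the reaction energy in electronic energy between the separate, relaxed molecules of the two sides at ωB97M-V/def2-TZVP//B3LYP-D3(BJ)/def2-SVP in the gas phase turned out 7.5 kcal/mol too high.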